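Which bonds change in the step `O=C(C(F)(F)F)[C:6]#[N+:7][S-:5].C1C[C:4](=[O:8])CCO1>>O=C(C(F)(F)F)[C:6]1=[N:7][S:5][C:4]2(CCOCC2)[O:8]1`, and how high is its barrier?

In the left-hand molecule, C6 carries a carbonyl group, and the carbon of that carbonyl group carries a trifluoromethyl group. C6 is triply bonded to N7, and N7 is bonded to the terminal sulfur S5. N7 bears a formal positive charge and S5 a formal negative charge, and S5 has no other substituent. The partner is a six-membered ring ketone. Its carbonyl carbon C4 is doubly bonded to O8 and flanked by two methylene groups. Each of these is joined to a second methylene group, and those two close the ring through the ring oxygen.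

The step drawn here, read from left to right, is a 1,3-dipolar cycloaddition of a nitrile sulfide to a carbonyl group.

Two bonds form, and they join the two ends of the nitrile sulfide to the carbonyl group of the ketone. C6-O8 is the new bond between the carbon of the nitrile sulfide and the carbonyl oxygen. S5-C4 is the new bond between the sulfur and the carbonyl carbon. O8-C4 drops to a single bond. C6-N7 is drawn triple in the reactant and double in the product. The carbonyl group on C6, the trifluoromethyl group and the ring oxygen of the ketone stay as drawn.

The product holds a new five-membered ring made up of C6, N7, S5, C4 and O8. C4 is a spiro centre shared by this ring and the six-membered ring of the ketone. The formal charges on N7 and S5 are gone.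

Gas phase, electronic energies, barriers from the separated molecules; the geometries come from B3LYP-D3(BJ)/def2-SVP. This step's barrier reads 4.1 kcal/mol at B3LYP-D3(BJ)/def2-SVP and 7.2 kcal/mol at ωB97M-V/def2-TZVP, a move by +3.1 kcal/mol. Of its class 42 steps are computed alike: for them that move has a median of +2.8 kcal/mol, and eight of ten lie between +2.0 kcal/mol and +3.9 kcal/mol: this step lies inside that span. In eight of ten or more of these steps the class's median, added to the barrier at B3LYP-D3(BJ)/def2-SVP, gave the barrier at ωB97M-V/def2-TZVP to within 1.1 kcal/mol: on a next step of the class computed alike allow for that much. For this step the sum is 6.9 kcal/mol and the barrier at ωB97M-V/def2-TZVP 7.2 kcal/mol: 0.3 kcal/mol apart, within the allowance; taken as it is, the barrier at B3LYP-D3(BJ)/def2-SVP misses that at ωB97M-V/def2-TZVP by 3.1 kcal/mol; this step is one of the 42 steps counted.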